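`[N-:4]=[N+:5]=[N-:8].C[CH:3](C)[Cl:6]`

The reacting carbon C3 carries two methyl groups, one hydrogen and the chlorine Cl6, and the attacking partner is the azide anion, a chain of three nitrogens, N4, N5 and N8, with N4 at one end. The step is drawn as `[N-:4]=[N+:5]=[N-:8].C[CH:3](C)[Cl:6]>>C[CH:3](C)[N:4]=[N+:5]=[N-:8].[Cl-:6]`. The step drawn here, read from left to right, is a bimolecular nucleophilic substitution of an alkyl halide by an anion. The bond N4-C3 forms and the bond C3-Cl6 breaks. The negative charge of the azide ends on chloride, and the chain of three nitrogens stays intact on C3.

From the structures alone, two questions arise: how high the climb to the saddle point is, and how much energy separates the two sides. The forecaster reasoned that the two methyl groups on C3 would hinder the approach of N4 from the side opposite chlorine. They should raise the transition state above what a primary carbon would show. The forecaster argued that the slender, linear shape of the azide would partly offset that effect. Chloride should be a competent leaving group. The forecaster reasoned that the polar continuum would stabilise the anion relative to the more diffuse transition state. That stabilisation was expected to keep the barrier away from very low values.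

For the energy of reaction, the forecaster judged the carbon-nitrogen bond gained and the carbon-chlorine bond lost to be of comparable strength. It reasoned that azide, the stronger base and the less stable anion, would gain by passing the charge to chloride. The continuum was expected to stabilise the compact chloride somewhat more than the delocalised azide. The forecaster concluded that the step would run downhill by a moderate amount.

For the numbers from here on, unless the sentence names something else, read every energy as electronic energy at ωB97M-V/def2-TZVP on geometries from B3LYP-D3(BJ)/ma-def2-SVP (with p functions on hydrogen) in a conductor-like polarizable continuum model of acetonitrile and every barrier as measured from the separated molecules; the geometries were optimised in that medium too. How high is the saddle point? The calculation gives a barrier of 18.7 kcal/mol at ωB97M-V/def2-TZVP//B3LYP-D3(BJ)/ma-def2-SVP (with p functions on hydrogen) in a conductor-like polarizable continuum model of acetonitrile, in electronic energy, above the separated molecules. For that climb, the blind forecast of 22.0 kcal/mol for the barrier in electronic energy above the separated molecules at ωB97M-V/def2-TZVP//B3LYP-D3(BJ)/ma-def2-SVP (with p functions on hydrogen) in a conductor-like polarizable continuum model of acetonitrile proved 3.3 kcal/mol too high.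

From the complex, the same saddle point carries a barrier of 21.5 kcal/mol at ωB97M-V/def2-TZVP//B3LYP-D3(BJ)/ma-def2-SVP (with p functions on hydrogen) in a conductor-like polarizable continuum model of acetonitrile, in electronic energy, above the complex of the two partners.

The geometries can stay as they are while the method for the energy changes. The barrier in electronic energy above the separated molecules in a conductor-like polarizable continuum model of acetonitrile, always with the saddle point and the minima on both sides as optimised at B3LYP-D3(BJ)/ma-def2-SVP (with p functions on hydrogen), comes to 12.4 kcal/mol at B3LYP-D3(BJ)/ma-def2-SVP (with p functions on hydrogen), 18.1 kcal/mol at PBE0-D3(BJ)/def2-TZVP, 19.8 kcal/mol at ωB97X-D/def2-TZVP and 18.7 kcal/mol at ωB97M-V/def2-TZVP.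

What remains is where the step leads. The path ends with a reaction energy of -15.4 kcal/mol at ωB97M-V/def2-TZVP//B3LYP-D3(BJ)/ma-def2-SVP (with p functions on hydrogen) in a conductor-like polarizable continuum model of acetonitrile, in electronic energy, between the minima at the two ends of the path. The functional of the geometries gives a reaction energy of -19.8 kcal/mol at B3LYP-D3(BJ)/ma-def2-SVP (with p functions on hydrogen) in a conductor-like polarizable continuum model of acetonitrile, in electronic energy, between the minima at the two ends of the path. The free molecules show a reaction energy of -15.8 kcal/mol at ωB97M-V/def2-TZVP//B3LYP-D3(BJ)/ma-def2-SVP (with p functions on hydrogen) in a conductor-like polarizable continuum model of acetonitrile, in electronic energy, between the separate, relaxed molecules of the two sides. The blind forecast of -9.0 kcal/mol for the reaction energy in electronic energy between the separate, relaxed molecules of the two sides at ωB97M-V/def2-TZVP//B3LYP-D3(BJ)/ma-def2-SVP (with p functions on hydrogen) in a conductor-like polarizable continuum model of acetonitrile proved 6.8 kcal/mol too high.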